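`COC(=O)O[C:8](=[CH2:5])[CH2:3][O:7][C:6]#[N:1]>>COC(=O)O[C:8]([CH2:5][N:1]=[C:6]=[O:7])=[CH2:3]`

`C[Si](C)(C)O[C:8](=[CH2:5])[CH2:3][O:7][C:6]#[N:1]>>C[Si](C)(C)O[C:8]([CH2:5][N:1]=[C:6]=[O:7])=[CH2:3]`

The two reactions drawn here belong to one class: read from left to right, each is a [3,3]-sigmatropic rearrangement of an allylic cyanate or thiocyanate to an isocyanate or isothiocyanate.

Same in both the methoxycarbonyloxy member and the trimethylsiloxy member: an allyl frame of three carbons, C3, C8 and C5, with a cyanate on C3. C5 is a bare methylene end, double-bonded to C8. O7 links C3 to the cyano carbon C6, and N1 closes that chain as the cyano nitrogen. Reacting atoms, in order along the chain: N1, C6, O7, C3, C8, C5. Bond changes, identical for both members: N1-C5 forms and O7-C3 breaks. C3-C8 rises to a double bond, C8-C5 drops to a single bond, C6-O7 rises to a double bond, and N1-C6 is drawn triple on the left and double on the right.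

The one change sits on C8, the middle carbon of the frame. In the methoxycarbonyloxy member, C8 carries an oxygen bound to a carbonyl carbon that bears a methoxy group. In the trimethylsiloxy member, that oxygen is bound to a silicon with three methyl groups. C8 itself gains no partner and loses none, and it is bonded directly to C3, which loses O7, and to C5, which gains N1. Each product is an allylic isocyanate: C5 carries the nitrogen of the isocyanate unit, C3 is the new methylene end, and the varied group is on C8.

The geometries come from B3LYP-D3(BJ)/def2-SVP for both levels; the zero of both barriers is the reactant at its lowest located minimum; at 1.0 kcal/mol or less a gap counts as too close to call; every barrier below is an electronic energy in the gas phase. The barriers at B3LYP-D3(BJ)/def2-SVP are 18.9 kcal/mol for the methoxycarbonyloxy member and 17.8 kcal/mol for the trimethylsiloxy member: the two lie 1.1 kcal/mol apart, and the trimethylsiloxy member has the lower barrier. For the methoxycarbonyloxy member the barrier at ωB97M-V/def2-TZVP is 22.0 kcal/mol, for the trimethylsiloxy member it is 22.4 kcal/mol, a gap of 0.4 kcal/mol: too close to call. Between B3LYP-D3(BJ)/def2-SVP and ωB97M-V/def2-TZVP the two barriers move by +3.1 kcal/mol (the methoxycarbonyloxy member) and +4.6 kcal/mol (the trimethylsiloxy member); the gap between the two, counted as the trimethylsiloxy member's barrier less the methoxycarbonyloxy member's, changes from -1.1 kcal/mol to +0.4 kcal/mol, by 1.5 kcal/mol. Over 206 counted pairs, made of 148 reactions of this class, by size, the median move is 5.0 kcal/mol for a barrier and 0.7 kcal/mol for a gap, and eight gaps of ten move by 1.5 kcal/mol or less; among the 141 pairs with a called gap at B3LYP-D3(BJ)/def2-SVP the order is the same at ωB97M-V/def2-TZVP for 126, the other way round for none and too close to call for 15; this pair is one of those counted. Should a further pair of this class come up, the gap at ωB97M-V/def2-TZVP is estimated as the gap at B3LYP-D3(BJ)/def2-SVP, plus or minus 1.5 kcal/mol in eight cases of ten; a single barrier is another matter: its median move, 5.0 kcal/mol, is at least twice the gap's, 0.7 kcal/mol; these numbers are on the change of level alone, not on how true either level is. Worked on this pair: a move of 1.5 kcal/mol, within the 1.5 kcal/mol that eight of ten keep; and the order that is called at B3LYP-D3(BJ)/def2-SVP cannot be called at ωB97M-V/def2-TZVP.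

How often such an estimate holds was counted on some computed cases of the class; for further cases it may hold less often.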